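Can you walk me through this reaction, bond by bond? `[CH:7]#[N+:3][O-:8].C/[CH:1]=[N:9]/c1ccc([N+](=O)[O-])cc1>>C[C@H:1]1[O:8][N:3]=[CH:7][N:9]1c1ccc([N+](=O)[O-])cc1`

Gladly, and we start with the bonds that have to be made. There are two new bonds, C7-N9 and O8-C1. In the nitrile oxide the chain of atoms runs C7, N3, O8, with a formal positive charge on N3 and a formal negative charge on O8. C7 carries one hydrogen. In the imine, C1 carries the methyl group and one hydrogen, and N9 carries the nitrophenyl group, whose ring also bears a nitro group. Each end of the chain has a partner here: C7 pairs with N9, and O8 pairs with C1.

No bond breaks in the drawing. C7-N3 drops to a double bond, and N9-C1 drops to a single bond. The drawn product has a five-membered ring, and going round it you meet C1, O8, N3, C7 and N9. The formal charges on N3 and O8 are gone from that ring, and C1 now has four different groups on it.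

As drawn, from left to right, this step is a 1,3-dipolar cycloaddition of a nitrile oxide to an imine.

With the bonds named, we can walk the path from the reactant end to the product end. For the numbers on the way, unless the sentence names something else, read every energy as electronic energy at B3LYP-D3(BJ)/def2-SVP in the gas phase and every barrier as measured from the complex of the two partners. As for the bonds, by bond order is meant the Wiberg bond order in the IAO basis, by charge the IAO charge.

Where does the transition state lie? In the calculation, 24% of the stretch of the path in which the bonds change lies before the transition state. And how far have the two forming bonds come there? The two forming bonds have made 26% of their change in bond order at the transition state, on average: by that measure (under 40% early, over 60% late) it is early; where it lies on the way, in per cent of the stretch, is another measure. The path has a single stage.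

The climb to that transition state comes out as a 16.5 kcal/mol barrier above the complex of the two partners, in electronic energy at B3LYP-D3(BJ)/def2-SVP in the gas phase, and beside it the calculation sets an 18.4 kcal/mol barrier above the complex of the two partners, in electronic energy at ωB97M-V/def2-TZVP//B3LYP-D3(BJ)/def2-SVP in the gas phase.

Now watch the two atom pairs that have to bond, C7 with N9 and O8 with C1: the point at 25% of the stretch of the path in which the bonds change has an electronic energy at B3LYP-D3(BJ)/def2-SVP in the gas phase of 16.4 kcal/mol above the complex of the two partners, with 1.97 Å for C7-N9 (bond order 0.39), 2.42 Å for O8-C1 (0.18).

Do C7-N9 and O8-C1 change together or one after the other? Along the path C7-N9 changes before O8-C1. C7-N9 is half changed at 32% of the stretch of the path in which the bonds change, and O8-C1 is half changed at 59% of that stretch.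

Look once more at the same two pairs of atoms, C7 with N9 and O8 with C1: the point at 100% of the stretch of the path in which the bonds change has an electronic energy at B3LYP-D3(BJ)/def2-SVP in the gas phase of 23.9 kcal/mol below the complex of the two partners, with 1.42 Å for C7-N9 (bond order 1.03), 1.44 Å for O8-C1 (0.91).

At 100% of that stretch the path is not yet at its end: the energy there lies 9.8 kcal/mol above the minimum at the product end of the path. The step as a whole carries a reaction energy of -33.7 kcal/mol between the minima at the two ends of the path, in electronic energy at B3LYP-D3(BJ)/def2-SVP in the gas phase.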